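`C=[C:7]1[CH-:4][C@@H:5](C)[N@@H+:9]1N`

Which groups sit on the reacting atoms? C5 carries a methyl group and one hydrogen, N9 carries an amino group and one hydrogen, and C4 carries one hydrogen and stands next to C7, which holds a methylene group by a double bond. The reaction as drawn is `C=[C:7]1[CH-:4][C@@H:5](C)[N@@H+:9]1N>>C=[C:7](/[CH:4]=[CH:5]\C)[NH:9]N`.

Sorted by what happens to the bonds, this step stands with steps that start from one molecule, from a public data set, recomputed at one level, in which likewise a carbon-nitrogen bond breaks and a carbon-carbon single bond becomes a double bond.

Membership goes by the changing bonds and by which of them share an atom, not by what else the molecule bears; the largest member has 10 non-hydrogen atoms.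

What is the reactant? It is a four-membered ring of three carbons and one nitrogen, with a carbon-carbon double bond outside the ring. Within that ring, C4 lies between C7 and C5, and N9 closes the ring by its bonds to C5 and C7. The drawing places a formal negative charge on C4 and a formal positive charge on N9, and the molecule as a whole is neutral.

Which bonds change? N9-C5 breaks, and the ring opens. C4-C5 rises to a double bond.

What is new in the product? It is an open chain with no formal charges. Its new double bond is drawn cis, with C7 and the methyl group on the same side, and it stands next to the methylene double bond on C7. N9 now bears three bonds, and C5 bears the methyl group, one hydrogen and C4.

One level throughout, B3LYP-D3(BJ)/def2-SVP, gas phase, geometries and harmonic frequencies included; in this class one molecule passes through the saddle point; each barrier is taken from the minimum at the reactant end of the path.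

A barrier with zero-point energy is the electronic barrier plus the change in the energy that vibrations retain at absolute zero.

With zero-point energy the barrier of this step reads 10.3 kcal/mol, in electronic energy 11.3 kcal/mol: they differ by the correction, -1.0 kcal/mol.

In the 74 steps counted for this class the median correction is -1.1 kcal/mol, four in five from -1.4 kcal/mol to -0.7 kcal/mol; this step's correction lies inside that range.

An estimate for a further step of the class: its electronic barrier with 1.1 kcal/mol taken off, give or take 0.4 kcal/mol; at least four counted steps in five bear that out.

Checked on this step itself: 10.2 kcal/mol from the rule, 10.3 kcal/mol from the calculation, a distance of 0.1 kcal/mol, inside the margin.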